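`COC(OC)[C:7]1=[CH:9][S:2][C@H:6]1C`

What changes, atom by atom, when this sulfur ring opens?

Start with the groups at the atoms that react. C6 carries a methyl group and one hydrogen and is drawn as a stereocentre. Its neighbour C7 carries a dimethoxymethyl group, a carbon with two methoxy groups and one hydrogen. C9 carries one hydrogen, and S2 carries no substituent. Drawn in full, the step is `COC(OC)[C:7]1=[CH:9][S:2][C@H:6]1C>>COC(OC)/[C:7]([CH:9]=[S:2])=[CH:6]\C`. The step drawn here, read from left to right, is a four-electron ring opening of a 2H-thiete.

The molecule on the left is a four-membered ring of three carbons and one sulfur. Within it, S2 links C6 to C9, and C7 links the same two carbons from the other side, with its double bond to C9. The molecule on the right is an open-chain thioaldehyde with the sulfur at the chain end. S2-C6 breaks, and no pair of atoms becomes newly bonded. S2-C9 rises to a double bond, which makes the thioaldehyde group. C9-C7 drops to a single bond. C7-C6 rises to a double bond. C6, a stereocentre on the left, is an alkene carbon on the right, and the new double bond is drawn with a defined geometry.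

Reaction energies are differences between the reactant and the product, each at its lowest located minimum; electronic energies in the gas phase are used throughout; one set of geometries, optimised at B3LYP-D3(BJ)/def2-SVP, serves both levels. This step's reaction energy is -2.5 kcal/mol at M06-2X/def2-TZVP and -1.5 kcal/mol at ωB97M-V/def2-TZVP: a shift of +1.0 kcal/mol. Over 106 counted steps of this class, the median shift is +1.4 kcal/mol and eight of ten fall between +0.6 kcal/mol and +2.1 kcal/mol; this step, one of those counted, lies inside that span. On a further step of the class, the reaction energy at ωB97M-V/def2-TZVP is estimated as the one at M06-2X/def2-TZVP plus 1.4 kcal/mol; 0.8 kcal/mol is the margin, as far as that span reaches from the median; it is the shift's spread that the margin measures: how near either level comes to the true value is another matter; in this class the margin exceeds half of the median shift (0.8 kcal/mol against 1.4 kcal/mol): eight of ten counted steps shift the same way, by anything from +0.6 kcal/mol to +2.1 kcal/mol, so the rule gives the direction rather than the size. On this step: -2.5 kcal/mol plus 1.4 kcal/mol gives -1.1 kcal/mol; the value computed at ωB97M-V/def2-TZVP is -1.5 kcal/mol; the difference, 0.4 kcal/mol, is inside the margin; without the median shift the two values lie 1.0 kcal/mol apart.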